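Let us begin at the reactant end of the path, with the two molecules on the board exactly as they are drawn: `O=c1o[cH:3][cH:2][c:1](C(F)(F)F)[cH:9]1.CO[C:8]#[CH:6]>>CO[C:8]1=[CH:6][C@@H:9]2C(=O)O[C@H:3]1[CH:2]=[C:1]2C(F)(F)F`. The step drawn here, read from left to right, is a Diels-Alder reaction of a 2-pyrone with an alkyne.

Take the ring of `O=c1[cH:9][c:1](C(F)(F)F)[cH:2][cH:3]o1` and walk around it. It has six atoms: the ring oxygen, the carbonyl carbon, then C9, C1, C2 and C3, and C3 closes back onto the ring oxygen. C9 carries a hydrogen and stands next to the carbonyl carbon. C1 carries the trifluoromethyl group. C2 carries a hydrogen, and so does C3, the carbon bound to the ring oxygen. The other molecule, `[CH:6]#[C:8]OC`, brings two alkyne carbons: C8 carries the methoxy group and C6 carries the terminal hydrogen.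

Now we read the right-hand side of the arrow. Two bonds form, C9-C6 and C3-C8, each joining a ring carbon to an alkyne carbon. C6 goes to C9 and C8 goes to C3, so the carbon with the methoxy group is joined to the carbon that bears the ring oxygen. Between C9 and C3 lie C1 and C2 on one side of the ring, and the carbonyl carbon and the ring oxygen on the other. That ester link stays in the drawing as a bridge from C9 to C3. On the right, C1-C2 is drawn as a double bond, C9-C1 and C2-C3 as single bonds, and C6-C8 as a double bond.

Two distances are what we watch on the way: the gap between C9 and C6, and the gap between C3 and C8. Unless something else is named, an energy here is an electronic energy at B3LYP-D3(BJ)/def2-SVP in the gas phase, and a barrier is counted from the complex of the two partners. Also, by bond order is meant the Wiberg bond order in the IAO basis.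

How far apart do these atoms stand at the opening of the stretch in which the bonds change? 1% into the stretch of the path in which the bonds change, the electronic energy at B3LYP-D3(BJ)/def2-SVP in the gas phase stands at 15.3 kcal/mol above the complex of the two partners; C9-C6 is 2.65 Å long (bond order 0.05), C3-C8 is 2.60 Å long (0.05).

Where does the transition state lie? The transition state lies at 38% of the stretch of the path in which the bonds change.

How high does the path stand there? We have a barrier in electronic energy above the complex of the two partners at B3LYP-D3(BJ)/def2-SVP in the gas phase that comes to 24.8 kcal/mol. Beside it stands a barrier in electronic energy above the complex of the two partners at ωB97M-V/def2-TZVP//B3LYP-D3(BJ)/def2-SVP in the gas phase that comes to 26.4 kcal/mol.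

Is this transition state early or late? Judged by how far the bond changes have come at the transition state, 31% on average (under 40% early, over 60% late), the transition state is early; the per cent of the stretch says where it lies on the way, which is another measure.

We return to the pairs C9-C6 and C3-C8 once more. 98% into the stretch of the path in which the bonds change, the electronic energy at B3LYP-D3(BJ)/def2-SVP in the gas phase stands at 25.2 kcal/mol below the complex of the two partners; C9-C6 is 1.69 Å long (bond order 0.91), C3-C8 is 1.58 Å long (0.93).

The point at 98% of that stretch is not the path's end: its energy stands 15.8 kcal/mol above the minimum at the product end of the path. The calculation gives a reaction energy in electronic energy between the minima at the two ends of the path at B3LYP-D3(BJ)/def2-SVP in the gas phase that comes to -41.0 kcal/mol.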